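The bonds to be made and broken stand in the reaction as drawn, `[NH:4]=[CH2:2].C[CH2:9][C:3](C)(C)[NH2:6]>>C[C:3](C)=[NH:6].C[CH2:9][CH2:2][NH2:4]`: C2-C9 and N4-H6 form, while C9-C3 and H6-N6 break. Its class: steps of two public data sets, computed anew, in which bonds between the same elements form, break and change their order in the same pattern.

One reactant, `[CH2:2]=[NH:4]`, is methanimine. Its carbon C2 is a methylene carbon with two hydrogens, doubly bonded to N4, and N4 carries one hydrogen. The other reactant, `C[CH2:9][C:3](C)(C)[NH2:6]`, is a primary amine. Its carbon C3 bears no hydrogen: its four bonds go to two methyl groups, to the amino nitrogen N6 and to C9. The carbon C9 is the methylene carbon of an ethyl group, and the methyl group on C9 stays attached to it throughout. The nitrogen N6 carries two hydrogens; H6 is one of them, and the other stays on N6. Neither reactant bears a formal charge.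

Two transfers make up the step. The carbon C9 passes, with its methyl group, from C3 to C2, and H6 passes from N6 to N4. The two remaining changes lie in the bonds between carbon and nitrogen. C3-N6 rises to a double bond. C2-N4 drops to a single bond. At the saddle point the reacting atoms form a ring of six atoms, running C2, C9, C3, N6, H6, N4 and back to C2.

New in the products are the C2-C9 bond of a primary amine, `C[CH2:9][CH2:2][NH2:4]`, whose nitrogen N4 now bears two hydrogens, and the double bond of an imine, `C[C:3](C)=[NH:6]`, whose carbon C3 now bears two methyl groups and whose nitrogen N6 bears one hydrogen.

Electronic energies in the gas phase, barriers from the separated molecules; both levels on geometries from B3LYP-D3(BJ)/def2-SVP. This step's barrier reads 71.4 kcal/mol at M06-2X/def2-TZVP and 73.5 kcal/mol at ωB97M-V/def2-TZVP, a move by +2.1 kcal/mol. Over 88 steps of the class, computed alike, that change has a median of +1.9 kcal/mol; its middle eight tenths run from +0.4 kcal/mol to +2.6 kcal/mol: this step lies inside that span. A next step of this class computed alike: its barrier at M06-2X/def2-TZVP plus the class's median, give or take 1.5 kcal/mol, is what to expect at ωB97M-V/def2-TZVP: it held in eight of ten or more of these steps. For this step the sum is 73.3 kcal/mol and the barrier at ωB97M-V/def2-TZVP 73.5 kcal/mol: 0.2 kcal/mol apart, within the allowance; with nothing added the two barriers lie 2.1 kcal/mol apart; this step is one of the 88 steps counted.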